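In `CO[c:6]1o[cH:3][cH:2][cH:4]1` a methoxy group sits on C6, the ring oxygen joins C6 to C3, and C3, C2 and C4 each carry one hydrogen. In `FC(F)C[CH:8]=[O:1]` the carbonyl carbon C8 is doubly bonded to O1 and carries a methylene group, which leads on to a carbon with two fluorine atoms. The ring carbons C6 and C3 can add across C8-O1 in two ways. In the ortho pairing, written for its exo path as `CO[c:6]1o[cH:3][cH:2][cH:4]1.FC(F)C[CH:8]=[O:1]>>CO[C@:6]12O[C@H:3]([CH:2]=[CH:4]1)[O:1][C@H:8]2CC(F)F`, C6-C8 and C3-O1 form. In the meta pairing, written for its exo path as `CO[c:6]1o[cH:3][cH:2][cH:4]1.FC(F)C[CH:8]=[O:1]>>CO[C@@:6]12O[C@@H:3]([CH:2]=[CH:4]1)[C@H:8](CC(F)F)[O:1]2`, C3-C8 and C6-O1 form. In every case two bonds form, C8-O1 drops to a single bond and C2-C4 rises to a double bond. The meta products carry three oxygens on C6, the ortho products two. Each pairing goes by two names, exo and endo, with the same bonds on both paths.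

The forecaster reasoned that C8 would be the electrophilic end of the carbonyl group and O1 the nucleophilic end. It reasoned that the methoxy group on C6 would push the largest nucleophilic coefficient to C3. A bond from C3 to C8 should then leave the partial positive charge on C6, where the methoxy group and the ring oxygen would stabilize it. The forecaster argued that the ortho pairing would put that charge on C3, which it mistakenly took to have no donor beside it; C3 is bonded to the ring oxygen and lacks only the methoxy group. The forecaster expected that both meta paths would lie well below both ortho paths. The chain on C8 should bring the endo arrangement some repulsion with nothing to offset it. The forecaster expected that exo would lie slightly below endo in each pairing.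

What follows is electronic energy at ωB97M-V/def2-TZVP on geometries from B3LYP-D3(BJ)/def2-SVP in the gas phase, with each barrier counted from the separated molecules, wherever nothing else is named. The blind forecast that the barriers would rise in the order the exo meta path, the endo meta path, the exo ortho path and the endo ortho path does not hold: in rising order of the barrier in electronic energy above the separated molecules at ωB97M-V/def2-TZVP//B3LYP-D3(BJ)/def2-SVP in the gas phase: the endo meta path, 12.7 kcal/mol; the exo meta path, 14.0 kcal/mol; the endo ortho path, 22.9 kcal/mol; the exo ortho path, 24.6 kcal/mol.

What do the four transition states look like? At each of them the reacting atoms form a ring of six atoms. The bond orders are of Wiberg's kind, in the IAO basis, at B3LYP-D3(BJ)/def2-SVP. Starting with the ortho pairing, the optimised structure has C6-C8 at 1.89 Å and C3-O1 at 2.05 Å at the transition state of the exo ortho path. Here C6-C8 has covered 60% of the way to its product bond order, and C3-O1 has covered 37% of the way to its product bond order. The endo counterpart has C6-C8 at 1.89 Å and C3-O1 at 2.05 Å at the transition state of the endo ortho path. For this structure C6-C8 has covered 60% of the way to its product bond order, and C3-O1 has covered 38% of the way to its product bond order. Turning to the meta pairing, the calculation locates C3-C8 at 1.83 Å and C6-O1 at 2.18 Å at the transition state of the exo meta path. Of its two forming bonds, C3-C8 has covered 66% of the way to its product bond order, and C6-O1 has covered 27% of the way to its product bond order. The endo counterpart comes with C3-C8 at 1.83 Å and C6-O1 at 2.19 Å at the transition state of the endo meta path. Its bond orders add that C3-C8 has covered 65% of the way to its product bond order, and C6-O1 has covered 26% of the way to its product bond order.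

Where along the path do these structures stand? The transition state is central in all four paths. Within the ortho pairing, at the transition state of the exo ortho path, C6-C8 is further along than C3-O1, and C6-C8 is further along than C3-O1 at the transition state of the endo ortho path. Within the meta pairing, at the transition state of the exo meta path, C3-C8 is further along than C6-O1, and at the transition state of the endo meta path, C6-O1 is less advanced than C3-C8.

The two meta paths can now be set side by side. The endo meta path is favoured over the exo meta path, of the paths computed: the barrier in electronic energy above the separated molecules at ωB97M-V/def2-TZVP//B3LYP-D3(BJ)/def2-SVP in the gas phase of the endo meta path lies 1.3 kcal/mol below that of the exo meta path. Across all four paths, the calculation finds a range of 11.9 kcal/mol between the lowest and the highest value of the barrier in electronic energy above the separated molecules at ωB97M-V/def2-TZVP//B3LYP-D3(BJ)/def2-SVP in the gas phase in the series.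

Now the reaction energies. In rising order of the reaction energy in electronic energy between the separate, relaxed molecules of the two sides at ωB97M-V/def2-TZVP//B3LYP-D3(BJ)/def2-SVP in the gas phase: the endo meta path, -8.2 kcal/mol, and the exo meta path, -7.9 kcal/mol, about the same; the exo ortho path, -4.8 kcal/mol, and the endo ortho path, -3.8 kcal/mol, about the same. Does the reaction energy go along with the barrier among these paths?

Among the four paths, in every pair that differs in both, the lower barrier in electronic energy above the separated molecules at ωB97M-V/def2-TZVP//B3LYP-D3(BJ)/def2-SVP in the gas phase goes with the lower reaction energy between the separate, relaxed molecules of the two sides; in two further pairs the barrier differs though the reaction energy does not.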